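`[Pd+:2]<-1<-2([c:3]3ccc(c(c3)CNc3cc(cc(c3)Cl)Cl)O)(<-[P:5](CC[P:6]1(C(C)C)C(C)C)(C(C)C)C(C)C)<-[CH2:4]=[CH:1]2C(OC)=O`

My organic partner is an aryl ring, bound to Pd2 through C3, and here it is in the step: `[Pd+:2]<-1<-2([c:3]3ccc(c(c3)CNc3cc(cc(c3)Cl)Cl)O)(<-[P:5](CC[P:6]1(C(C)C)C(C)C)(C(C)C)C(C)C)<-[CH2:4]=[CH:1]2C(OC)=O>>[Pd+:2]<-12(<-[c:3]3([CH2:4][C@H:1]2C(OC)=O)ccc(c(c3)CNc2cc(cc(c2)Cl)Cl)O)<-[P:6](CC[P:5]1(C(C)C)C(C)C)(C(C)C)C(C)C`. The ring carries a hydroxy group para to C3. Next to that group, a methylene and an amine link it to a second phenyl ring with two chlorine atoms. What else sits on the metal? The ligands of Pd2 at the start include bis(diisopropylphosphino)ethane. The alkene C1-C4 sits on Pd2 as well, with a methyl ester on C1. The whole is a cation with one charge, treated without a counterion. What happens here is the shift of an aryl carbon from cationic palladium to a bound alkene. As drawn, C3-C4 forms, Pd2-C4 breaks and Pd2-C3 loosens. The origin of the geometries and energies is OrbMol v2 (a neural network potential). At the start the alkene already lies near the plane of the other ligands, and the cost of turning it from an upright form is not counted. This is a single step of the cycle, from a complex taken as already formed. On Pd2, C3 lies opposite P6 at the start and C1 opposite P5 at the end, and no rearranged form was computed.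

The forecaster saw the structures, the type of step, the method and a remark on the start, but no number. The forecaster pictured a cationic, square planar palladium centre held by an electron-rich chelating diphosphine, whose isopropyl groups pressed the aryl group and the alkene together, and it looked for a modest barrier. The forecaster reasoned that C3 attacked the unsubstituted end C4 and left the metal on C1, next to the ester, the favoured sense for an acrylate because the carbonyl stabilised the metal-bound carbon and the lighter carbon took the aryl group. The hydroxy group para to C3 enriched the migrating ring, and that seemed to trim the barrier a little. The forecaster also let the aryl group migrate through its pi face, keeping the metal in touch with C3 at the saddle point. It judged the benzylic amine and the dichlorophenyl arm remote and of little account. The forecaster reasoned that a strong carbon-carbon sigma bond replaced the alkene pi bond and that the ipso carbon staying loosely attached repaid part of the vacant site, so it judged the step clearly downhill, though less so than with full chelation. It pictured a fairly early to central saddle point, with Pd2-C3 only slightly stretched.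

Now I open the calculation. I take the forming bond first. C3-C4 moves from 2.71 Å through 2.11 Å in the transition structure to 1.52 Å. How did the forecaster do there? The guess for C3-C4 at the transition state, 2.05 Å, turned out 0.06 Å too short. Next I look at the carbon that migrates. Pd2-C3 passes from 2.05 Å at the start to 2.14 Å in the transition state. I ask the same of this distance. On Pd2-C3 at the saddle point the forecaster offered 2.12 Å, which is 0.02 Å too short. Now the alkene. Pd2-C4 stands at 2.33 Å in the transition structure, against 2.38 Å at the start and 2.81 Å at the end. At the transition state Pd2-C1 is 2.15 Å, at the end 2.09 Å. C1-C4 passes from 1.35 Å through 1.41 Å in the transition state to 1.52 Å. I turn to the diphosphine. Pd2-P6 goes from 2.38 Å through 2.32 Å at the saddle point to 2.25 Å. Pd2-P5 comes to 2.34 Å at the transition state, against 2.29 Å at the start and 2.39 Å at the end. The angle P6-Pd2-P5 moves from 87° through 86° in the transition structure to 87°. And the aryl ring? At the end C3 still fills a site on Pd2, and the drawing gives this looser hold as an arrow. OrbMol v2 aims to copy ωB97M-V/def2-TZVPD, and a small network trained at this level on like steps corrected the electronic energies. I want the height of the climb. Numbers mean gas-phase electronic energy, counted from the starting minimum. The step passes through a saddle point 5.1 kcal/mol above the start. One initial conformer stands behind the barrier. For the barrier the forecast stood at 13.0 kcal/mol, 7.9 kcal/mol too high. I also note 29.9 kcal/mol for the reverse step. One energy remains. Counted from the start, the final form is 24.8 kcal/mol lower. On end minus start the forecaster gave -14.0 kcal/mol, which is 10.8 kcal/mol too high.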